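`CO[B:6](OC)[C@@H:4]1[CH:8]=[CH:9][CH:7]=[C:2]1C#N`

I start with what is drawn. Boron carries two methoxy groups and sits on C4, a saturated carbon of a five-membered ring. C4 has two ring neighbours: C8, which bears only hydrogen, and C2, which bears the cyano group. The reaction is `CO[B:6](OC)[C@@H:4]1[CH:8]=[CH:9][CH:7]=[C:2]1C#N>>CO[B:6](OC)[C@H:8]1[CH:4]=[C:2](C#N)[CH:7]=[CH:9]1`. I read the bonds from that. B6-C4 breaks and B6-C8 forms. In the ring, C4-C2 and C9-C7 each rise to a double bond, while C8-C9 and C7-C2 each drop to a single bond. I commit to that bond list.

The step drawn here, read from left to right, is a [1,5]-sigmatropic shift of a boryl group around a cyclopentadiene ring.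

Now the height of the climb. The forecaster reasoned that the vacant orbital on boron should bridge C4 and C8. The forecaster expected boron to move more easily than hydrogen would. It expected the methoxy groups to make the climb harder than for a bare boryl group, since their oxygen lone pairs should partly fill that orbital.

The two ends come next. The forecaster reasoned that the product should gain from the boryl group standing farther from the cyano-bearing carbon. It expected the cyano group to stay conjugated in its new internal diene position. It expected these effects to nearly cancel, leaving the product the more stable side.

Now I need an energy. What follows is electronic energy at ωB97M-V/def2-TZVP on geometries from B3LYP-D3(BJ)/def2-SVP in the gas phase wherever nothing else is named, with each barrier counted from the reactant at its lowest located minimum. The calculation finds a barrier in electronic energy above the reactant at its lowest located minimum at ωB97M-V/def2-TZVP//B3LYP-D3(BJ)/def2-SVP in the gas phase that comes to 15.6 kcal/mol. The blind forecast of 16.0 kcal/mol for the barrier in electronic energy above the reactant at its lowest located minimum at ωB97M-V/def2-TZVP//B3LYP-D3(BJ)/def2-SVP in the gas phase was 0.4 kcal/mol too high, which counts as a hit.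

Now I hold the geometries and change the level. Keeping the structures of the saddle point and of the minima on both sides as B3LYP-D3(BJ)/def2-SVP gave them, the barrier in electronic energy above the reactant at its lowest located minimum in the gas phase is 16.2 kcal/mol at B3LYP-D3(BJ)/def2-SVP, 13.3 kcal/mol at PBE0-D3(BJ)/def2-SVP, 17.2 kcal/mol at ωB97X-D/6-311+G(d,p), 15.7 kcal/mol at ωB97X-D/def2-SVP and 15.6 kcal/mol at ωB97M-V/def2-TZVP. I go through the shifts one by one. In electronic energy in the gas phase, the change from B3LYP-D3(BJ)/def2-SVP to PBE0-D3(BJ)/def2-SVP//B3LYP-D3(BJ)/def2-SVP lowers the barrier, counted from the reactant at its lowest located minimum, by 2.9 kcal/mol. Next, in electronic energy in the gas phase, the change from B3LYP-D3(BJ)/def2-SVP to ωB97X-D/6-311+G(d,p)//B3LYP-D3(BJ)/def2-SVP moves the barrier, counted from the reactant at its lowest located minimum, by 1.0 kcal/mol, which counts as about the same. Then, in electronic energy in the gas phase, the change from B3LYP-D3(BJ)/def2-SVP to ωB97X-D/def2-SVP//B3LYP-D3(BJ)/def2-SVP moves the barrier, counted from the reactant at its lowest located minimum, by 0.5 kcal/mol, which counts as about the same.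

The medium comes last among the changes. Going from the gas phase to a conductor-like polarizable continuum model of acetonitrile at B3LYP-D3(BJ)/def2-SVP, in electronic energy, lowers the barrier, counted from the reactant at its lowest located minimum, by 1.9 kcal/mol. Beside it, going from the gas phase to the SMD (solvation model based on density) continuum model of acetonitrile at B3LYP-D3(BJ)/def2-SVP, in electronic energy, lowers the barrier, counted from the reactant at its lowest located minimum, by 2.1 kcal/mol.

Where does the step lead? I read a 1.8 kcal/mol reaction energy in electronic energy between the minima at the two ends of the path at ωB97M-V/def2-TZVP//B3LYP-D3(BJ)/def2-SVP in the gas phase. I also have a 2.6 kcal/mol reaction energy in electronic energy between the minima at the two ends of the path at B3LYP-D3(BJ)/def2-SVP in the gas phase. Last comes a 2.6 kcal/mol reaction energy in electronic energy between the separate, relaxed molecules of the two sides at ωB97M-V/def2-TZVP//B3LYP-D3(BJ)/def2-SVP in the gas phase. The blind forecast of -1.5 kcal/mol for the reaction energy in electronic energy between the separate, relaxed molecules of the two sides at ωB97M-V/def2-TZVP//B3LYP-D3(BJ)/def2-SVP in the gas phase was 4.1 kcal/mol too low.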